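`FC(F)(F)[C:3]#[N+:8][O-:5].C1C[C:6](=[O:4])C1`

The ring of atoms in which the bonds change has five members, C3, N8, O5, C6 and O4, and they come from two molecules: `FC(F)(F)[C:3]#[N+:8][O-:5].C1C[C:6](=[O:4])C1>>FC(F)(F)[C:3]1=[N:8][O:5][C:6]2(CCC2)[O:4]1`. As drawn, from left to right, this step is a 1,3-dipolar cycloaddition of a nitrile oxide to a carbonyl group. The first molecule on the left is trifluoroacetonitrile oxide, an open chain in which C3 is triply bonded to N8 and O5 stands at the end of the chain on N8. As drawn, N8 bears a formal positive charge and O5 a formal negative charge. The trifluoromethyl group sits on C3. The second molecule on the left is cyclobutanone, a four-membered ring of carbon atoms in which C6 is the carbonyl carbon, double-bonded to O4. The right side holds one molecule, a spiro compound: a new five-membered ring shares C6 with the four-membered ring. Two bonds form. C3-O4 joins the nitrile oxide carbon to the carbonyl oxygen, and O5-C6 joins the terminal oxygen to the carbonyl carbon. No connection between two atoms is lost in the drawing; what goes is multiple bonding. C3-N8, triple on the left, is a double bond on the right, and O4-C6 drops to a single bond. The product carries no formal charges, and its C6 bears the two oxygen atoms O4 and O5. Everything here is at B3LYP-D3(BJ)/def2-SVP in the gas phase, the geometries and harmonic frequencies too; throughout this class two molecules become one; each reaction energy is the difference between the separate, relaxed molecules of the two sides: what the product side has, less what the reactant side has. The electronic reaction energy of this step, -33.5 kcal/mol, becomes -29.8 kcal/mol with zero-point energy: the correction amounts to +3.7 kcal/mol. Every vibration keeps some energy even at absolute zero, its zero-point energy; two molecules end as one, so free motion has turned into further vibrations, and the product side holds more zero-point energy. Class aside, over 22,029 computed steps in which two molecules become one, none larger than 28 non-hydrogen atoms, +4.5 kcal/mol is the median correction, and from +3.4 kcal/mol to +5.6 kcal/mol lie four in five; where no class is known, add 4.5 kcal/mol to the electronic reaction energy and keep a margin of 1.1 kcal/mol. That count is mostly of cycloadditions, though, and a whole class of any kind can lie outside its margin. Narrowed to this class (73 counted steps) the median correction is +3.8 kcal/mol and four in five fall between +3.1 kcal/mol and +4.8 kcal/mol; the step told here stands inside that range. On a further step of the class the estimate of the reaction energy with zero-point energy is its electronic reaction energy plus 3.8 kcal/mol, give or take 1.0 kcal/mol, as far as that range reaches from the median; a margin here is on the correction alone, not on the reaction energy's own accuracy. For this step the coarser estimate is -29.0 kcal/mol, the computed value -29.8 kcal/mol: 0.8 kcal/mol away, inside the coarser rule's margin of 1.1 kcal/mol. By the class's rule the estimate is -33.5 kcal/mol plus 3.8 kcal/mol, or -29.7 kcal/mol: a gap of 0.1 kcal/mol to the computed -29.8 kcal/mol, inside that rule's margin of 1.0 kcal/mol; the nearer estimate is the class's. With the geometries unchanged, a better level, ωB97M-V/def2-TZVP, gives this step an electronic reaction energy of -41.5 kcal/mol.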